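Notes to myself, so I can come back to this one later and check how the reasoning went.

The forecaster could see the structures, the bonds that change, the level, the medium and the question asked; it could see no number from the calculation. The step as drawn: `CC(=O)c1cc[c:1]([O:8]/[C:9](C)=[N:3]/C)cc1>>CC(=O)c1cc[c:1]([N:3](C)[C:9](C)=[O:8])cc1`. The step drawn here, read from left to right, is a Chapman rearrangement.

Reading the drawing: both sides carry the same ring, with the acetyl group para to C1. On the left, C1 is bonded to O8, O8 to C9, and C9 carries a methyl group and a double bond to N3, which bears the second methyl group. On the right, C1 is bonded to N3, N3 keeps its methyl group and its link to C9, and C9 has a double bond to O8. So C1-N3 forms and C1-O8 breaks, while O8-C9 rises to a double bond and C9-N3 drops to a single bond.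

The forecaster pictured C1 swinging across the O8-C9-N3 unit and bridging oxygen and nitrogen at the saddle point. It reasoned that the nitrogen lone pair would push into C1 and that negative charge would gather there. The acetyl group should stabilize that charge by drawing density out of the ring, and it should lower the barrier. The forecaster reasoned that long and bent partial bonds and lost conjugation at C1 would work against that help. The barrier should come out of these two pulls, and the forecaster guessed a value for it. It reasoned that nitrogen would be the better nucleophile but that the carbon-oxygen bond would be the stronger one to break. The two partial bonds should then be of comparable length, with C1-N3 a little longer than C1-O8. The forecaster concluded that the exchange would be reasonably synchronous and that the transition state would sit centrally between reactant and product.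

Now the calculation. The path has a single stage. The saddle point has a single imaginary frequency of 544i cm-1.

What does the oxygen side look like? The path opens with C1-O8 measuring 1.37 Å at the reactant end of the path. The optimised saddle point has C1-O8 measuring 1.64 Å at the transition state. On that distance: the forecast of 1.95 Å for C1-O8 is 0.31 Å longer than the calculated value.

And the nitrogen side? The path ends with C1-N3 measuring 1.42 Å at the product end of the path. Back at the saddle point, the computed structure has C1-N3 measuring 1.78 Å at the transition state. The forecast of 2.05 Å for C1-N3 is 0.27 Å longer than the calculated value.

Next, the electrons. Charges are IAO charges and bond orders are Wiberg bond orders in the IAO basis, at B3LYP-D3(BJ)/def2-SVP. The reactant end has a charge of -0.32 e on N3 at the reactant end of the path and a charge of -0.32 e on O8. The saddle point has a charge of -0.20 e on N3 at the transition state and a charge of -0.37 e on O8.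

How far have the bonds come there? The two bonds to C1 stand at a bond order of 0.55 for C1-N3 and a bond order of 0.63 for C1-O8. Inside the unit that C1 crosses, the calculation has a bond order of 1.25 for O8-C9 and a bond order of 1.57 for C9-N3. C1-N3 has covered 51% of the way to its product bond order, and C1-O8 has covered 37% of the way to its product bond order. The two forming and breaking bonds have made 44% of their change in bond order on average. As for the motion at the saddle point, of the stretching of the two forming and breaking bonds in the imaginary mode, C1-N3 makes up 51%, and of the stretching of the two forming and breaking bonds in the imaginary mode, C1-O8 makes up 49%. The blind forecast that the transition state would be central holds: the saddle point is central.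

Last question: the energies. What follows is electronic energy at ωB97X-D/def2-TZVP on geometries from B3LYP-D3(BJ)/def2-SVP in the gas phase wherever nothing else is named, with each barrier counted from the reactant at its lowest located minimum. For the step as a whole the calculation has a reaction energy in electronic energy between the separate, relaxed molecules of the two sides at ωB97X-D/def2-TZVP//B3LYP-D3(BJ)/def2-SVP in the gas phase that comes to -20.3 kcal/mol. Now the climb to the saddle point. With the saddle point and the minima on both sides kept as optimised at B3LYP-D3(BJ)/def2-SVP, the barrier in electronic energy above the reactant at its lowest located minimum in the gas phase comes to 37.1 kcal/mol at B3LYP-D3(BJ)/def2-SVP, 39.8 kcal/mol at M06-2X/def2-TZVP, 34.7 kcal/mol at PBE0-D3(BJ)/def2-SVP, 37.1 kcal/mol at ωB97M-V/def2-TZVP and 37.1 kcal/mol at ωB97X-D/def2-TZVP. The blind forecast of 36.0 kcal/mol for the barrier in electronic energy above the reactant at its lowest located minimum at ωB97X-D/def2-TZVP//B3LYP-D3(BJ)/def2-SVP in the gas phase lies 1.1 kcal/mol under the calculated value and counts as a hit.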